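The dimethylcarbamoyl member: `CO[C:7](=[CH2:4])[O:2][CH2:3][C:9](C(=O)N(C)C)=[CH2:5]>>CO[C:7]([CH2:4][CH2:5][C:9](C(=O)N(C)C)=[CH2:3])=[O:2]`

The nitro member: `CO[C:7](=[CH2:4])[O:2][CH2:3][C:9]([N+](=O)[O-])=[CH2:5]>>CO[C:7]([CH2:4][CH2:5][C:9]([N+](=O)[O-])=[CH2:3])=[O:2]`

As drawn, from left to right, either reaction is a Claisen-type [3,3]-sigmatropic rearrangement of an allyl vinyl or allyl aryl ether, sulfide or amine.

One group differs, the one on C9: the dimethylcarbamoyl member carries a dimethylcarbamoyl group there, the nitro member a nitro group. Everything else in the two drawings is identical, and one account covers both. Each reactant is an open chain. C7 holds a methoxy group, the ether oxygen O2 and, by a double bond, the terminal methylene C4. O2 is bonded to the methylene C3, and C3 to C9, which holds its own terminal methylene, C5, by a double bond. Now the bonds: C4-C5 forms and O2-C3 breaks. C7-O2 rises to a double bond and C4-C7 drops to a single bond; C3-C9 rises to a double bond and C9-C5 drops to a single bond. At the transition state the reacting atoms form a ring of six atoms, a chair in both members. C9 is one of those six atoms, so the changed group sits directly on the ring, on the atom next to both C3 and C5. Each product is a methyl ester, with O2 as the carbonyl oxygen on C7. C4 and C5 link that ester carbon to C9, which still bears the varied group and now holds C3 as its terminal methylene.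

Every barrier below is an electronic energy in the gas phase; both members' barriers are counted from the reactant at its lowest located minimum; which barrier is the lower is said only for gaps over 1.0 kcal/mol; the energies at both levels rest on the geometries optimised at B3LYP-D3(BJ)/def2-SVP.

At M06-2X/def2-TZVP the calculation gives 22.4 kcal/mol for the dimethylcarbamoyl member and 19.1 kcal/mol for the nitro member; between the two lies a gap of 3.3 kcal/mol, the nitro member being the lower.

At ωB97M-V/def2-TZVP, the dimethylcarbamoyl member has a barrier of 21.8 kcal/mol and the nitro member one of 18.6 kcal/mol; the nitro member's is the lower by 3.2 kcal/mol.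

With the change of level the dimethylcarbamoyl member's barrier moves by -0.6 kcal/mol and the nitro member's by -0.5 kcal/mol; with its sign, as the nitro member's barrier less the dimethylcarbamoyl member's, the gap reads -3.3 kcal/mol and then -3.2 kcal/mol: a move of 0.1 kcal/mol.

Among 1,459 counted pairs that 1,490 reactions of the class form, a gap moves by 0.2 kcal/mol in the median where a barrier moves by 1.2 kcal/mol (sizes alone), and by 0.4 kcal/mol or less in eight pairs of ten; the order that is called at M06-2X/def2-TZVP, in 820 pairs, stands at ωB97M-V/def2-TZVP in 753, is turned round in none and is too close to call in 67; this pair is one of those counted.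

Where a further pair of the class comes in, the gap at ωB97M-V/def2-TZVP is estimated as the gap at M06-2X/def2-TZVP, plus or minus 0.4 kcal/mol in eight cases of ten; the barriers themselves move at least twice as far: 1.2 kcal/mol in the median against 0.2 kcal/mol; the 0.4 kcal/mol comes from the spread of the gaps' moves and says nothing of the error of either level.

This pair's gap moves by 0.1 kcal/mol, within the allowance of 0.4 kcal/mol; the order of the two holds, with the nitro member the lower at M06-2X/def2-TZVP as at ωB97M-V/def2-TZVP.

How often such an estimate holds was counted on some computed cases of the class; for further cases it may hold less often.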